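`N#CC[C:8](CC#N)=[S+:4][O-:3].C[C:2]#[CH:6]`

Notes for later. C8 carries two cyanomethyl groups and a double bond to S4; S4 bears a formal plus charge and is bonded to O3, which bears a formal minus. In the other partner, C2 carries the methyl group, C6 carries a hydrogen, and a triple bond joins the two. As drawn: `N#CC[C:8](CC#N)=[S+:4][O-:3].C[C:2]#[CH:6]>>C[C:2]1=[CH:6][C:8](CC#N)(CC#N)[S:4][O:3]1`.

As drawn, from left to right, this step is a 1,3-dipolar cycloaddition of a sulfine (a thiocarbonyl oxide) to an alkyne.

Reading the drawing, C8-C6 forms and O3-C2 forms, so a five-membered ring closes through C2, C6, C8, S4 and O3. C8-S4 drops to a single bond, and C6-C2 is drawn double in the ring.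

The forecaster reasoned that the cyano groups would draw electron density from C8. It thought propyne would be a mildly electron-rich partner. The forecaster expected an acceptable orbital match with little polarisation. The forecaster thought the new quaternary centre at C8 would add a bit to the barrier. The forecaster judged that sulfines would be less reactive than nitrile oxides and that alkynes would be poorer partners than alkenes. The forecaster concluded that the barrier should not be low.

For the whole step, the forecaster reasoned that two pi bonds would be traded for two sigma bonds, leaving an alkene pi bond. It expected the weak sulfur-oxygen single bond to remain in the ring. The forecaster concluded that the step should be clearly exothermic but not enormously so.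

Time to put energies on this: energies are given in electronic energy at ωB97M-V/def2-TZVP//B3LYP-D3(BJ)/def2-SVP in the gas phase, unless something else is named, and a barrier is counted from the separated molecules. The calculation finds a barrier in electronic energy above the separated molecules at ωB97M-V/def2-TZVP//B3LYP-D3(BJ)/def2-SVP in the gas phase that comes to 19.7 kcal/mol. On the height of this climb, the blind forecast of 23.0 kcal/mol for the barrier in electronic energy above the separated molecules at ωB97M-V/def2-TZVP//B3LYP-D3(BJ)/def2-SVP in the gas phase lies 3.3 kcal/mol over the calculated value.

Where does the count start? The same saddle point also carries a barrier in electronic energy above the complex of the two partners at ωB97M-V/def2-TZVP//B3LYP-D3(BJ)/def2-SVP in the gas phase that comes to 26.0 kcal/mol.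

Now keep the geometries and change the method. Keeping the structures of the saddle point and of the minima on both sides as B3LYP-D3(BJ)/def2-SVP gave them, the barrier in electronic energy above the separated molecules in the gas phase is 10.1 kcal/mol at B3LYP-D3(BJ)/def2-SVP, 16.7 kcal/mol at B3LYP/6-31G(d), 17.0 kcal/mol at B3LYP-D3(BJ)/def2-TZVP, 20.0 kcal/mol at M06-2X/def2-TZVP and 19.7 kcal/mol at ωB97M-V/def2-TZVP. Next, three of these as shifts from the level that made the geometries. For the first, set against B3LYP-D3(BJ)/def2-SVP, B3LYP/6-31G(d)//B3LYP-D3(BJ)/def2-SVP raises the barrier, counted from the separated molecules, by 6.6 kcal/mol, both in electronic energy in the gas phase. Staying with the same functional, set against B3LYP-D3(BJ)/def2-SVP, B3LYP-D3(BJ)/def2-TZVP//B3LYP-D3(BJ)/def2-SVP raises the barrier, counted from the separated molecules, by 6.9 kcal/mol, both in electronic energy in the gas phase. For the third, set against B3LYP-D3(BJ)/def2-SVP, M06-2X/def2-TZVP//B3LYP-D3(BJ)/def2-SVP raises the barrier, counted from the separated molecules, by 9.9 kcal/mol, both in electronic energy in the gas phase.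

Last, where the step leads. The step comes with a -56.5 kcal/mol reaction energy in electronic energy between the separate, relaxed molecules of the two sides at ωB97M-V/def2-TZVP//B3LYP-D3(BJ)/def2-SVP in the gas phase. The blind forecast of -31.0 kcal/mol for the reaction energy in electronic energy between the separate, relaxed molecules of the two sides at ωB97M-V/def2-TZVP//B3LYP-D3(BJ)/def2-SVP in the gas phase lies 25.5 kcal/mol over the calculated value. The path ends on a -50.1 kcal/mol reaction energy in electronic energy between the minima at the two ends of the path at ωB97M-V/def2-TZVP//B3LYP-D3(BJ)/def2-SVP in the gas phase. The same path shows a -57.5 kcal/mol reaction energy in electronic energy between the minima at the two ends of the path at B3LYP-D3(BJ)/def2-SVP in the gas phase.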